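`CC(O)(C[CH:7](C)C)[C:4](O)=[O:1]`

Two bonds have to be made, C7-C4 and O1-H7, and one has to be broken, C7-H7, in the step `CC(O)(C[CH:7](C)C)[C:4](O)=[O:1]>>CC1(O)C[C:7](C)(C)[C:4]1(O)[OH:1]`. By its class are meant the steps of two public data sets, computed anew, that share its pattern of bonds formed, broken and changed in order between the same elements.

What is the starting molecule? It is a neutral carboxylic acid with a branched carbon chain. C4 is the carboxyl carbon: it bears O1 as its doubly bonded oxygen, and it bears a hydroxyl group. The carbon next to C4 has no label; it bears a methyl group and a hydroxyl group. A methylene group joins that carbon to C7.

What does C7 bear? Its neighbours are the methylene group, two methyl groups and H7. That makes three carbons and one hydrogen, with no oxygen on C7.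

How far apart are the atoms that have to meet? Along the chain, two carbons stand between C4 and C7, the unlabelled carbon and the methylene carbon. H7 is bonded to C7, and O1 is bonded to C4, so the hydrogen and the oxygen that take up a bond to each other lie at the two ends of the same stretch of chain.

What happens at these atoms? H7 passes from C7 to O1, and C4-O1 drops to a single bond. At the saddle point C7, H7, O1 and C4 form a ring of four atoms.

What is new in the product? The C7-C4 bond closes a cyclobutane, and its carbocycle has four ring atoms. C4 now bears two hydroxyl groups, and C7 bears no hydrogen. No formal charge is drawn on either side.

Electronic energies in the gas phase, barriers from the minimum at the reactant end of the path; both levels on geometries from B3LYP-D3(BJ)/def2-SVP. -0.3 kcal/mol: by so much this step's barrier moves from M06-2X/def2-TZVP, 88.9 kcal/mol, to ωB97M-V/def2-TZVP, 88.6 kcal/mol. Over 95 steps of the class, computed alike, that change has a median of -0.4 kcal/mol; its middle eight tenths run from -1.8 kcal/mol to +0.6 kcal/mol: this step lies inside that span. The class's median move, -0.4 kcal/mol, is small: what counts on a next step of this class computed alike is the allowance: the barrier at M06-2X/def2-TZVP with the median added came within 1.4 kcal/mol of the barrier at ωB97M-V/def2-TZVP in eight of ten or more of these steps. For this step too the sum came within the allowance: 88.5 kcal/mol, 0.1 kcal/mol from its barrier at ωB97M-V/def2-TZVP; without the median added the miss is 0.3 kcal/mol; this step is itself among the 95 steps counted.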